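`CN(C)C(=O)[c:5]1[cH:12][cH:2][cH:3][c:6]([O:8][CH2:1][CH:7]=[CH2:11])[cH:4]1`

What sits on the reacting atoms? In the reactant an allyl chain, C1, C7 and C11 in a row, hangs on the oxygen O8 by its end C1, and O8 sits on the ring carbon C6. The ring carbon C4 lies next to C6 and bears a hydrogen. On the other side of C4 stands C5, which carries the dimethylamide group. The whole change is drawn as `CN(C)C(=O)[c:5]1[cH:12][cH:2][cH:3][c:6]([O:8][CH2:1][CH:7]=[CH2:11])[cH:4]1>>CN(C)C(=O)[C:5]1=[CH:12][CH:2]=[CH:3][C:6](=[O:8])[C@H:4]1[CH2:11][CH:7]=[CH2:1]`.

Which bonds does this drawing alter? C4-C11 forms, and O8-C1 breaks. C6-O8 rises to a double bond, C7-C11 drops to a single bond, and C1-C7 rises to a double bond. The allyl chain has thus left the oxygen and stands on C4 by its other end, C11. The six-membered carbon ring stays closed, the dimethylamide group stays on C5, and C4 bears both its hydrogen and the chain. The step drawn here, read from left to right, is a Claisen-type [3,3]-sigmatropic rearrangement of an allyl vinyl or allyl aryl ether, sulfide or amine.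

Where was the path located? The saddle point and the minima on both sides were optimised at B3LYP-D3(BJ)/def2-SVP, and at the saddle point the ring of the reacting atoms is a chair. Every other level is a single point on those structures.

What does each of those levels do to the barrier, and what barrier stands at each one? From here on, unless the sentence names something else, read every energy as electronic energy at B3LYP-D3(BJ)/def2-SVP in the gas phase and every barrier as measured from the reactant at its lowest located minimum.

Take the shifts in turn. With the basis set kept, in electronic energy in the gas phase, the change from B3LYP-D3(BJ)/def2-SVP to B3LYP/def2-SVP//B3LYP-D3(BJ)/def2-SVP raises the barrier, counted from the reactant at its lowest located minimum, by 3.3 kcal/mol. Another functional and another basis set come next, and in electronic energy in the gas phase, the change from B3LYP-D3(BJ)/def2-SVP to PBE0-D3(BJ)/def2-TZVP//B3LYP-D3(BJ)/def2-SVP raises the barrier, counted from the reactant at its lowest located minimum, by 2.1 kcal/mol. For the third single point, in electronic energy in the gas phase, the change from B3LYP-D3(BJ)/def2-SVP to M06-2X/6-31G(d)//B3LYP-D3(BJ)/def2-SVP raises the barrier, counted from the reactant at its lowest located minimum, by 7.8 kcal/mol. The last one has the third one's functional with another basis set, and in electronic energy in the gas phase, the change from B3LYP-D3(BJ)/def2-SVP to M06-2X/6-311+G(d,p)//B3LYP-D3(BJ)/def2-SVP raises the barrier, counted from the reactant at its lowest located minimum, by 6.3 kcal/mol.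

How high, then, is the barrier itself, level by level, in the same order? The reactant faces, in the calculation, a barrier that comes to 31.1 kcal/mol above the reactant at its lowest located minimum, in electronic energy at B3LYP-D3(BJ)/def2-SVP in the gas phase. Next stands a barrier that comes to 34.4 kcal/mol above the reactant at its lowest located minimum, in electronic energy at B3LYP/def2-SVP//B3LYP-D3(BJ)/def2-SVP in the gas phase. Then comes a barrier that comes to 33.2 kcal/mol above the reactant at its lowest located minimum, in electronic energy at PBE0-D3(BJ)/def2-TZVP//B3LYP-D3(BJ)/def2-SVP in the gas phase. The third single point yields a barrier that comes to 38.9 kcal/mol above the reactant at its lowest located minimum, in electronic energy at M06-2X/6-31G(d)//B3LYP-D3(BJ)/def2-SVP in the gas phase. The last one yields a barrier that comes to 37.4 kcal/mol above the reactant at its lowest located minimum, in electronic energy at M06-2X/6-311+G(d,p)//B3LYP-D3(BJ)/def2-SVP in the gas phase.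

What separates the two ends of the step? The geometry's own level has a 7.5 kcal/mol reaction energy between the reactant and the product, each at its lowest located minimum, in electronic energy at B3LYP-D3(BJ)/def2-SVP in the gas phase. Next stands a 10.4 kcal/mol reaction energy between the reactant and the product, each at its lowest located minimum, in electronic energy at B3LYP/def2-SVP//B3LYP-D3(BJ)/def2-SVP in the gas phase. Then comes a 7.7 kcal/mol reaction energy between the reactant and the product, each at its lowest located minimum, in electronic energy at PBE0-D3(BJ)/def2-TZVP//B3LYP-D3(BJ)/def2-SVP in the gas phase. The third single point yields a 9.6 kcal/mol reaction energy between the reactant and the product, each at its lowest located minimum, in electronic energy at M06-2X/6-31G(d)//B3LYP-D3(BJ)/def2-SVP in the gas phase. The last one yields an 8.1 kcal/mol reaction energy between the reactant and the product, each at its lowest located minimum, in electronic energy at M06-2X/6-311+G(d,p)//B3LYP-D3(BJ)/def2-SVP in the gas phase.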